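`C[C:6](C)=[CH:7]C(F)F.C1CC1[C:3](=[O:2])[O:9][OH:5]`

I start with what is drawn. C6 carries two methyl groups. C7 carries one hydrogen and a difluoromethyl group. C6 and C7 share a double bond. On the other molecule, C3 carries a cyclopropyl ring. C3 also bears the doubly bonded O2 and the singly bonded O9. O9 is joined to O5, and O5 carries H5.

Here is the reaction as drawn: `C[C:6](C)=[CH:7]C(F)F.C1CC1[C:3](=[O:2])[O:9][OH:5]>>C[C:6]1(C)[C@@H:7](C(F)F)[O:5]1.C1CC1[C:3]([OH:2])=[O:9]`.

As drawn, from left to right, this step is an epoxidation of an alkene by a peracid (the Prilezhaev reaction).

I read the changes off the drawing. C6-O5 forms. C7-O5 forms. H5-O2 forms. O5-H5 breaks. O5-O9 breaks. That makes three bonds forming and two breaking. C6-C7 drops to a single bond. O9-C3 rises to a double bond. C3-O2 drops to a single bond. So O5 leaves the peracid and bridges C6 and C7.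

Before any number, I write down what the forecaster expected. The forecaster expected one concerted event through a single transition state. The forecaster reasoned that C6 would be the richer end of the double bond, but was probably mistaken, as the two methyl groups on C6 push the π density towards C7. It thought the fluorines would pull density away from C7. It reasoned that the electrophilic oxygen O5 should therefore bond to C6 first. C7-O5 was expected to lag. The forecaster expected the difluoromethyl group to raise the barrier somewhat. It thought the two methyl groups would offset part of that. It reasoned that a strongly exothermic reaction should have an early transition state.

Now the path. I follow it from the reactant end. The level is B3LYP-D3(BJ)/def2-SVP in the gas phase, the energies are given in electronic energy and a barrier is counted from the complex of the two partners, unless something else is named. By bond order is meant the Wiberg bond order in the IAO basis.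

I look at O5 and its neighbours C6, C7, O9 and H5, and at O2 as well. 3% of the way along the stretch of the path in which the bonds change, the electronic energy at B3LYP-D3(BJ)/def2-SVP in the gas phase lies 10.2 kcal/mol above the complex of the two partners; C6-O5 measures 2.53 Å (bond order 0.04), C7-O5 measures 2.37 Å (0.05), H5-O2 measures 1.71 Å (0.11), O5-H5 measures 0.99 Å (0.75), O5-O9 measures 1.48 Å (0.91).

Where does the transition state lie? 38% of the stretch of the path in which the bonds change lies before the transition state. The blind forecast that the transition state would be early holds: judged by how far the bond changes have come at the transition state, 27% on average (under 40% early, over 60% late), the transition state is early; the per cent of the stretch says where it lies on the way, which is another measure.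

How high is that transition state? The calculation gives a barrier of 29.3 kcal/mol in electronic energy above the complex of the two partners at ωB97M-V/def2-TZVP//B3LYP-D3(BJ)/def2-SVP in the gas phase. The path itself carries a barrier of 19.6 kcal/mol in electronic energy above the complex of the two partners at B3LYP-D3(BJ)/def2-SVP in the gas phase. The blind forecast of 18.0 kcal/mol for the barrier in electronic energy above the complex of the two partners at B3LYP-D3(BJ)/def2-SVP in the gas phase proved 1.6 kcal/mol too low, which counts as a hit.

Do the bonds change together or one after the other? Along the path O5-O9 changes before C6-O5, and along the path H5-O2 and O5-H5 change together. As for the two carbon-oxygen bonds, the blind forecast that C6-O5 would change before C7-O5 along the path has the numbers leaning against it: they put C7-O5 ahead, though not by enough on every measure for a firm call. The forecast that the path would run in one stage holds: the path runs in one stage.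

I return to the same five bonds, with O5-O9 as the one to watch. 49% of the way along the stretch of the path in which the bonds change, the electronic energy at B3LYP-D3(BJ)/def2-SVP in the gas phase lies 18.3 kcal/mol above the complex of the two partners; C6-O5 measures 2.11 Å (bond order 0.31), C7-O5 measures 1.88 Å (0.48), H5-O2 measures 1.56 Å (0.19), O5-H5 measures 1.03 Å (0.68), O5-O9 measures 1.95 Å (0.37).

At 49% of that stretch the path is not yet at its end: the energy there lies 72.1 kcal/mol above the minimum at the product end of the path. The calculation finds a -53.8 kcal/mol reaction energy in electronic energy between the minima at the two ends of the path at B3LYP-D3(BJ)/def2-SVP in the gas phase.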